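`Cl[C:8]#[N+:4][O-:3].COC(=O)[C:1]#[C:7]c1ccccc1`

How far along its path does the saddle point of this step lie, and where does that place it among the steps of its class?

The ring of atoms in which the bonds change has five members at the saddle point, C8, N4, O3, C1 and C7, and they belong to this reaction: `Cl[C:8]#[N+:4][O-:3].COC(=O)[C:1]#[C:7]c1ccccc1>>COC(=O)[c:1]1[o:3][n:4][c:8](Cl)[c:7]1-c1ccccc1`.

The step drawn here, read from left to right, is a 1,3-dipolar cycloaddition of a nitrile oxide to an alkyne.

In the nitrile oxide `[O-:3][N+:4]#[C:8]Cl`, C8 carries a chlorine atom and is triply bonded to N4. N4 bears a formal positive charge and is singly bonded to O3, which bears a formal negative charge. The alkyne `COC(=O)[C:1]#[C:7]c1ccccc1` has its triple bond between C1 and C7. C1 carries the ester group: the carbonyl carbon of a methyl ester is bonded directly to C1, and the methoxy group stands on that carbonyl carbon. C7 carries an unsubstituted phenyl ring. None of the three carbons C8, C1 and C7 bears a hydrogen atom.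

Two bonds form in this step. C8-C7 is a new bond between the carbon of the nitrile oxide and the alkyne carbon that bears the phenyl ring. O3-C1 is a new bond between the oxygen of the nitrile oxide and the alkyne carbon that bears the ester group. The triple bond C8-N4 drops to a double bond in a Kekulé drawing of the product, and the triple bond C7-C1 drops to a double bond in the same drawing. O3 stays bonded to N4, so the two new bonds close a ring.

The product `COC(=O)[c:1]1[o:3][n:4][c:8](Cl)[c:7]1-c1ccccc1` is an isoxazole and carries no formal charges. Its ring runs from O3 to N4, on to C8, C7 and C1, and back to O3. C7, with its phenyl ring, stands between C8, with its chlorine atom, and C1, with its ester group. Thus the ester group sits on the ring carbon bonded to O3. Every atom of both partners stays in the product, and each of the three groups stays on the carbon that carried it in the reactants.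

How far a bond has come means the share that it has made of its change in Wiberg bond order between the path's two ends; energies are electronic, at B3LYP-D3(BJ)/def2-SVP, in the gas phase, counted from the complex of the two partners.

13.5 kcal/mol is the barrier, -81.7 kcal/mol the reaction energy.

The saddle point in numbers: C8-C7 2.23 Å (bond order 0.25) and O3-C1 2.34 Å (bond order 0.18).

At the saddle point the two forming bonds have come 18% of their way on the mean; its class, 158 steps computed alike, has a median of 18%, with eight of ten from 16% to 20%: this step lies inside that span.

Cut in two at their median reaction energy, -76.0 kcal/mol, these steps part so: the more downhill half has its saddle points at a median of 17%, the other half at 19%: in this class the bonds have come less far at the saddle points of the more downhill steps; this step is of the more downhill half.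

Its class beside two others computed alike, in the order of their median reaction energies; each gives that median and the median of how far the bonds have come at the saddle points: this step's own class, 158 steps: -76.0 kcal/mol, 18%; 30 steps of the kind a gas-phase four-centre addition of a single alcohol molecule across the carbonyl group of a ketene: -10.6 kcal/mol, 49%; 35 steps of the kind a [2+2] cycloreversion of a cyclobutanone to a ketene and an alkene: +22.7 kcal/mol, 52%.

In this step's class the bonds have come within 2 points of the class's median in eight of ten or more of the steps: so much to allow for on a next step of the class; less far the more downhill that next step is.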